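Question: for the step `[H]/N=[CH:2]\[C:4](=N\[H])[C:9](O)=[O:1]>>[H]/N=[CH:2]\[O:1][C:9](O)=[C:4]=N`, what would one forecast from the structures alone for the barrier, the two changing bond lengths and the position of the transition state, and what does the calculation give?

The forecaster pictured the step as a shift of the iminomethyl carbon from carbon to the carbonyl oxygen across a three-atom bridge. The forecaster reasoned that such a shift would pass through a cramped four-centre arrangement and should therefore cost a great deal of energy. It reasoned that the imine group on the migrating carbon could take up some of the developing charge, but that this help would not remove the basic difficulty of the four-centre geometry. The forecaster thought that the hydroxyl group and the imine nitrogen next to the bridge would add only slight stabilisation. On these considerations a high barrier was expected. The forecaster also judged that the product, with its cumulated ketenimine unit and without the carbonyl double bond, should lie above the reactant. It inferred that the transition state would therefore be late. For the geometry, the forecaster expected the new bond to oxygen to be fairly advanced and the old carbon-carbon bond to be clearly stretched.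

Now the structures as drawn. In the reactant `[H]/N=[CH:2]\[C:4](=N\[H])[C:9](O)=[O:1]`, C2 is bonded to C4, C4 is bonded to C9, and C9 carries the carbonyl oxygen O1 and a hydroxyl group. In the product `[H]/N=[CH:2]\[O:1][C:9](O)=[C:4]=N`, C2 sits on O1. C2-O1 forms and C4-C2 breaks. C9-C4 rises to a double bond, and C9-O1 drops to a single bond. The four atoms C2, C4, C9 and O1 make up the ring of the transition state.

How does the migration run? In the calculation, the path has a single stage. The geometry starts from C4-C2 measuring 1.50 Å at the reactant end of the path. At the saddle point the calculation gives C2-O1 at 1.69 Å and C4-C2 at 2.04 Å at the transition state. The new bond ends as C2-O1 measuring 1.37 Å at the product end of the path.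

To say how far each bond has come, a convention is needed: charges are IAO charges and bond orders are Wiberg bond orders in the IAO basis, at B3LYP-D3(BJ)/def2-SVP. The two bonds of the migrating carbon appear as C2-O1 with a bond order of 0.55 at the transition state and C4-C2 with a bond order of 0.37. The two bonds of the bridge appear as C9-C4 with a bond order of 1.25 and C9-O1 with a bond order of 1.28. In terms of progress, C2-O1 stands at 54% of its change in bond order, and C4-C2 stands at 64% of its change in bond order. For the pair, on average the two forming and breaking bonds stand at 59% of their change in bond order. The calculation also gives a synchronicity of 0.92 at the transition state.

The charges tell how the migrating carbon and its two partners respond. The calculation gives C2 with a charge of 0.01 e at the reactant end of the path and C2 with a charge of 0.17 e at the transition state. For the carbon that is left, it gives C4 with a charge of 0.09 e at the reactant end of the path and C4 with a charge of -0.02 e at the transition state. For the receiving oxygen, it gives O1 with a charge of -0.42 e at the reactant end of the path and O1 with a charge of -0.40 e at the transition state.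

What remains is the energy, and for that the level is ωB97M-V/def2-TZVP//B3LYP-D3(BJ)/def2-SVP in the gas phase and the energies are given in electronic energy, unless something else is named; a barrier is counted from the minimum at the reactant end of the path. The calculation gives an 86.3 kcal/mol barrier in electronic energy above the minimum at the reactant end of the path at ωB97M-V/def2-TZVP//B3LYP-D3(BJ)/def2-SVP in the gas phase. Between the two ends it gives a reaction energy of 46.4 kcal/mol in electronic energy between the minima at the two ends of the path at ωB97M-V/def2-TZVP//B3LYP-D3(BJ)/def2-SVP in the gas phase.

The verdicts, item by item. On the barrier: the blind forecast of 58.0 kcal/mol for the barrier in electronic energy above the minimum at the reactant end of the path at ωB97M-V/def2-TZVP//B3LYP-D3(BJ)/def2-SVP in the gas phase came out 28.3 kcal/mol too low. On the position along the path: the blind forecast that the transition state would be late does not hold: the transition state is central. On the bond to oxygen: the blind forecast of 1.85 Å for C2-O1 at the transition state came out 0.16 Å too long. On the carbon-carbon bond: the forecast of 2.05 Å for C4-C2 came out 0.01 Å too long, which counts as a hit.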